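Start with what sits on the reacting atoms in the reaction as drawn: `Cl[C:2]#[N+:7][O-:4].COC(=O)[C:8]1=[CH:6]CCC1=O>>COC(=O)[C@:8]12C(=O)CC[C@H:6]1[O:4][N:7]=[C:2]2Cl`. As drawn, from left to right, this step is a 1,3-dipolar cycloaddition of a nitrile oxide to an alkene.

What are the two molecules? The one on the left is a chain of four heavy atoms: a chlorine atom, then C2, N7 and O4. You see that C2 carries the chlorine and a triple bond to N7, while N7 bears the formal positive charge and O4 the formal negative charge. The one on the right is a ketone with a ring of five atoms, and its double bond lies between C8 and C6.

What sits on that double bond? C8 bears a methyl ester group, and its other neighbour outside the double bond is the ketone carbon of the ring. How many hydrogens does C8 have? None. C6 bears one hydrogen and a ring methylene group, and a second methylene group links that one to the ketone carbon. You can count two carbonyl carbons attached to C8 and none attached to C6.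

Which bonds change? Two bonds form. The new bond C2-C8 links the carbon of the nitrile oxide to the alkene carbon with the ester group, and the new bond O4-C6 links the oxygen to the alkene carbon with the hydrogen. In the same step, C8-C6 drops to a single bond and C2-N7 drops to a double bond.

What is new in the product? You now have a second five-membered ring, fused to the ketone ring along C8-C6. In it, C2 still bears its chlorine, C8 bears the ester group and has four carbon neighbours, C6 bears O4 and its hydrogen, and the formal charges on N7 and O4 are gone.

Gas phase, electronic energies, barriers from the complex of the two partners; the geometries come from B3LYP-D3(BJ)/def2-SVP. Counted from the separated molecules this step's barrier at B3LYP-D3(BJ)/def2-SVP is 1.1 kcal/mol: the two first bind to a complex 9.6 kcal/mol below them, and it is from that complex that the climb to the saddle point starts; so the barriers here count from it. Keep basis-set superposition in mind: with a double-zeta basis, partners that sit close use each other's basis functions, so the complex and the saddle point both come out a few kcal/mol too low relative to the separated molecules.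

10.7 kcal/mol at B3LYP-D3(BJ)/def2-SVP, 11.7 kcal/mol at B3LYP-D3(BJ)/def2-TZVP: this step's barrier moves by +1.0 kcal/mol between the two. Its class, 1,474 steps computed alike, has a median of +0.7 kcal/mol for that change, with eight of ten from +0.1 kcal/mol to +1.2 kcal/mol: this step lies inside that span. What to allow for on a next step of this class computed alike: 0.6 kcal/mol around the barrier at B3LYP-D3(BJ)/def2-SVP with the class's median added, as in eight of ten or more of these steps. For this step too the sum came within the allowance: 11.4 kcal/mol, 0.3 kcal/mol from its barrier at B3LYP-D3(BJ)/def2-TZVP; taken as it is, the barrier at B3LYP-D3(BJ)/def2-SVP misses that at B3LYP-D3(BJ)/def2-TZVP by 1.0 kcal/mol; this step is one of the 1,474 steps counted.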